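`CCO[C:9](/[CH:4]=[CH:8]\[CH:6]=[CH:3]/[CH:1]=[CH2:10])=[CH2:5]`

Let us start at the two chain ends on the board. C5 is a methylene end bonded to C9, and C9 carries the ethoxy group. C10 is a methylene end bonded to C1, which carries a hydrogen and no other group. Between C9 and C1 run C4, C8, C6 and C3, each a carbon with one hydrogen. We write the step out as `CCO[C:9](/[CH:4]=[CH:8]\[CH:6]=[CH:3]/[CH:1]=[CH2:10])=[CH2:5]>>CCO/[C:9]1=[CH:4]/[CH:8]=[CH:6]\[CH:3]=[CH:1]/[CH2:10][CH2:5]1`.

As drawn, from left to right, this step is an 8 pi electrocyclic ring closure of an octatetraene. The barrier is counted from the lowest conformer of the tetraene; the reactant end of the computed path is a coiled form of the chain that lies above that conformer, so a height counted from that end is smaller and is not the barrier of the reaction.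

From the drawing, C10-C5 forms. C9-C5, C10-C1, C8-C4 and C3-C6 each drop to a single bond, while C4-C9, C6-C8 and C1-C3 each rise to a double bond. The product on the board is an eight-membered ring.

So how high is the barrier of this step? How many numbers can we quote under that one name? Where does the height go as we move from bare electronic energy to free energy, and as we swap the level on the same geometries?

One convention for the board: unless something else is named, an energy here is an electronic energy at ωB97M-V/def2-TZVP on geometries from B3LYP-D3(BJ)/def2-SVP in the gas phase and a barrier is counted from the reactant at its lowest located minimum. The calculation gives this step a barrier of 17.4 kcal/mol above the reactant at its lowest located minimum, in electronic energy at ωB97M-V/def2-TZVP//B3LYP-D3(BJ)/def2-SVP in the gas phase.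

Zero-point energy enters next, and with it we write a barrier of 17.9 kcal/mol above the reactant at its lowest located minimum, in electronic energy with zero-point energy at ωB97M-V/def2-TZVP//B3LYP-D3(BJ)/def2-SVP in the gas phase. The next kind along gives a barrier of 16.9 kcal/mol above the reactant at its lowest located minimum, in enthalpy at ωB97M-V/def2-TZVP//B3LYP-D3(BJ)/def2-SVP in the gas phase. The same saddle point then carries a barrier of 19.8 kcal/mol above the reactant at its lowest located minimum, in free energy (harmonic, 1 atm) at ωB97M-V/def2-TZVP//B3LYP-D3(BJ)/def2-SVP in the gas phase.

The treatment of low modes after Grimme places each vibration's entropy between that of a harmonic oscillator and that of a free rotor, closer to the rotor the softer the vibration, while zero-point energy and enthalpy stay harmonic. With that treatment we write a barrier of 19.3 kcal/mol above the reactant at its lowest located minimum, in free energy (low modes after Grimme, 1 atm) at ωB97M-V/def2-TZVP//B3LYP-D3(BJ)/def2-SVP in the gas phase.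

Switching the standard state, we arrive at a barrier of 19.8 kcal/mol above the reactant at its lowest located minimum, in free energy (harmonic, 1 M) at ωB97M-V/def2-TZVP//B3LYP-D3(BJ)/def2-SVP in the gas phase. The same switch with the treatment of low modes leaves us with a barrier of 19.3 kcal/mol above the reactant at its lowest located minimum, in free energy (low modes after Grimme, 1 M) at ωB97M-V/def2-TZVP//B3LYP-D3(BJ)/def2-SVP in the gas phase.

Now we hold the geometries and swap the level. Side by side, the barrier in electronic energy above the reactant at its lowest located minimum in the gas phase, always with the saddle point and the minima on both sides as optimised at B3LYP-D3(BJ)/def2-SVP, comes to 13.7 kcal/mol at B3LYP-D3(BJ)/def2-SVP, 12.9 kcal/mol at B3LYP-D3(BJ)/6-31G(d), 16.8 kcal/mol at M06-2X/def2-TZVP, 13.0 kcal/mol at PBE0-D3(BJ)/def2-SVP and 17.4 kcal/mol at ωB97M-V/def2-TZVP. Taking each level in turn against the level of the geometries, going from B3LYP-D3(BJ)/def2-SVP to B3LYP-D3(BJ)/6-31G(d)//B3LYP-D3(BJ)/def2-SVP, in electronic energy in the gas phase, moves the barrier, counted from the reactant at its lowest located minimum, by 0.8 kcal/mol: the two values count as about the same. Next, going from B3LYP-D3(BJ)/def2-SVP to M06-2X/def2-TZVP//B3LYP-D3(BJ)/def2-SVP, in electronic energy in the gas phase, raises the barrier, counted from the reactant at its lowest located minimum, by 3.1 kcal/mol. Then, going from B3LYP-D3(BJ)/def2-SVP to PBE0-D3(BJ)/def2-SVP//B3LYP-D3(BJ)/def2-SVP, in electronic energy in the gas phase, moves the barrier, counted from the reactant at its lowest located minimum, by 0.7 kcal/mol: the two values count as about the same.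

And where does the step lead? The step has a reaction energy of -22.1 kcal/mol between the minima at the two ends of the path, in electronic energy at ωB97M-V/def2-TZVP//B3LYP-D3(BJ)/def2-SVP in the gas phase. It also shows a reaction energy of -20.6 kcal/mol between the minima at the two ends of the path, in electronic energy at B3LYP-D3(BJ)/def2-SVP in the gas phase.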